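`CO/[CH:5]=[CH:8]/COC/[CH:6]=[CH:1]/[CH:3]=[CH:2]/Cl`

Let us begin with what the drawing hands us. A methoxy group sits on C5, a chlorine sits on C2, and C8 and C6 each carry a methylene, the two methylenes linked through an ether oxygen. C1 and C3 carry only hydrogens. Here is the step as drawn: `CO/[CH:5]=[CH:8]/COC/[CH:6]=[CH:1]/[CH:3]=[CH:2]/Cl>>CO[C@H:5]1[C@@H:8]2COC[C@H:6]2[CH:1]=[CH:3][C@H:2]1Cl`. The step drawn here, read from left to right, is an intramolecular Diels-Alder reaction.

We count two new bonds, C6-C8 and C2-C5. C8-C5 drops to a single bond, C6-C1 and C3-C2 each drop to a single bond, and C1-C3 rises to a double bond. The product as drawn holds a six-membered carbon ring fused to a five-membered ring that contains the ether oxygen.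

What would we look for from these structures alone? The forecaster reasoned that the methoxy oxygen pushes density onto C8 and that the tether holds C6 and C8 close in space. From that one would expect C6-C8 to change before C2-C5. The forecaster expected C2-C5 to lag because it joins two substituted carbons. The forecaster judged that the weakly donating chlorine would give no strong electronic pairing. The forecaster argued that the short tether and the trans approach would push the barrier up. The forecaster pictured a central transition state. It concluded that one transition state and no intermediate would mean a path in a single stage.

Now we walk the path with numbers in hand. Unless the sentence names something else, read every energy as electronic energy at B3LYP-D3(BJ)/def2-SVP in the gas phase and every barrier as measured from the minimum at the reactant end of the path. Bond orders are Wiberg bond orders in the IAO basis and charges are IAO charges.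

We put our eyes on C6-C8 and C2-C5: at 4% of the stretch of the path in which the bonds change, the electronic energy at B3LYP-D3(BJ)/def2-SVP in the gas phase is 14.1 kcal/mol above the minimum at the reactant end of the path, with C6-C8 at 2.52 Å (bond order 0.07), C2-C5 at 2.79 Å (0.05).

Where does the transition state lie? The transition state is reached at 44% of the stretch of the path in which the bonds change. The calculation assigns the step a 29.1 kcal/mol barrier at ωB97M-V/def2-TZVP//B3LYP-D3(BJ)/def2-SVP in the gas phase, in electronic energy, above the minimum at the reactant end of the path. On the path we are following, the climb comes out as a 24.5 kcal/mol barrier at B3LYP-D3(BJ)/def2-SVP in the gas phase, in electronic energy, above the minimum at the reactant end of the path. The blind forecast of 26.0 kcal/mol for the barrier in electronic energy above the minimum at the reactant end of the path at B3LYP-D3(BJ)/def2-SVP in the gas phase turned out 1.5 kcal/mol too high, which counts as a hit. As for where the saddle sits, the blind forecast that the transition state would be central does not hold: judged by how far the bond changes have come at the transition state, 38% on average (under 40% early, over 60% late), the transition state is early; the per cent of the stretch says where it lies on the way, which is another measure. The blind forecast that the path would run in one stage holds: the path runs in one stage.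

Do C6-C8 and C2-C5 change together or one after the other? C6-C8 reaches half of its change at 48% of the stretch of the path in which the bonds change, and C2-C5 reaches half of its change at 57% of that stretch. On the sequence, the blind forecast that C6-C8 would change before C2-C5 along the path has the numbers leaning in its favour: they put C6-C8 ahead, though not by enough on every measure for a firm call.

Next we look at C6-C8 and C2-C5 once more: at 51% of the stretch of the path in which the bonds change, the electronic energy at B3LYP-D3(BJ)/def2-SVP in the gas phase is 23.7 kcal/mol above the minimum at the reactant end of the path, with C6-C8 at 2.01 Å (bond order 0.54), C2-C5 at 2.33 Å (0.39). At 51% of that stretch the path is not yet at its end: the energy there lies 47.3 kcal/mol above the minimum at the product end of the path. The step comes with a reaction energy of -23.6 kcal/mol at B3LYP-D3(BJ)/def2-SVP in the gas phase, in electronic energy, between the minima at the two ends of the path.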